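Take the drawing first: `C1COC([C:3]2=[CH:5][CH2:8][S:9][CH:2]=[CH:1]2)O1>>C1COC(/[C:3](=[CH:1]/[CH:2]=[S:9])[CH:5]=[CH2:8])O1`. What sits on the reacting atoms? On the left you have a six-membered ring holding one sulfur, S9, and its two ring neighbours are C2 and C8. C8 is the saturated ring carbon, a methylene group that carries two hydrogens. C1, C2 and C5 each carry one hydrogen. The one substituent stands on C3: a five-membered ring with two oxygens, attached through the carbon between those oxygens. C3 is bonded to C1 and to C5, and this group sits next to both.

What must change? On the right the six-membered ring is gone, and a chain runs from a methylene end at C8 through C5, C3, C1 and C2 to S9. S9-C8 breaks. S9-C2 rises to a double bond, C8-C5 rises to a double bond, and C3-C1 rises to a double bond. C3-C5 drops to a single bond, and C1-C2 drops to a single bond.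

The step drawn here, read from left to right, is a six-electron ring opening of a 2H-thiopyran, in which the bond from sulfur to the saturated ring carbon breaks, to an open-chain thiocarbonyl compound with a cis middle double bond.

Where do the structures come from? The saddle point and the minima on both sides were optimised at B3LYP-D3(BJ)/def2-SVP in the gas phase, and every other level here is a single point on those geometries. That leaves you three questions. How high is the barrier at the geometry's own level? What do M06-2X/6-31G(d) and ωB97M-V/def2-TZVP give for it? And how far does each lie from the geometry's own level?

Unless something else is named, an energy here is an electronic energy at B3LYP-D3(BJ)/def2-SVP in the gas phase and a barrier is counted from the reactant at its lowest located minimum. For this saddle point the calculation gives a barrier that comes to 25.1 kcal/mol in electronic energy above the reactant at its lowest located minimum at B3LYP-D3(BJ)/def2-SVP in the gas phase. The first single point brings a barrier that comes to 31.1 kcal/mol in electronic energy above the reactant at its lowest located minimum at M06-2X/6-31G(d)//B3LYP-D3(BJ)/def2-SVP in the gas phase. The second single point brings a barrier that comes to 32.8 kcal/mol in electronic energy above the reactant at its lowest located minimum at ωB97M-V/def2-TZVP//B3LYP-D3(BJ)/def2-SVP in the gas phase.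

Now turn to the other end of the path, the open chain with its thiocarbonyl end. Here you find a reaction energy of 14.9 kcal/mol in electronic energy between the reactant and the product, each at its lowest located minimum at B3LYP-D3(BJ)/def2-SVP in the gas phase. The first single point brings a reaction energy of 18.2 kcal/mol in electronic energy between the reactant and the product, each at its lowest located minimum at M06-2X/6-31G(d)//B3LYP-D3(BJ)/def2-SVP in the gas phase. The second single point brings a reaction energy of 20.4 kcal/mol in electronic energy between the reactant and the product, each at its lowest located minimum at ωB97M-V/def2-TZVP//B3LYP-D3(BJ)/def2-SVP in the gas phase.

So how far does each barrier lie from the geometry's own level? In electronic energy in the gas phase, the change from B3LYP-D3(BJ)/def2-SVP to M06-2X/6-31G(d)//B3LYP-D3(BJ)/def2-SVP raises the barrier, counted from the reactant at its lowest located minimum, by 6.0 kcal/mol. For the second single point, in electronic energy in the gas phase, the change from B3LYP-D3(BJ)/def2-SVP to ωB97M-V/def2-TZVP//B3LYP-D3(BJ)/def2-SVP raises the barrier, counted from the reactant at its lowest located minimum, by 7.7 kcal/mol.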